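In the open-chain reactant `[H]/[N:5]=[CH:3]/[C:4](N)=[CH:9]\C`, an amino group sits on C4 and a methyl group on C9, and the product is `C[C@H:9]1[NH:5][CH:3]=[C:4]1N`. A class means here the same pattern of bonds that form, break or change their order, between the same elements; its members are steps of two public data sets, computed anew. The four reacting atoms lie along one chain in the reactant: N5 is double-bonded to C3, C3 is single-bonded to C4, and C4 is double-bonded to C9. This chain therefore holds two double bonds, carbon-nitrogen at one end and carbon-carbon at the other, joined through C4-C3. N5 bears one hydrogen and no carbon substituent. C9 at the opposite end bears one hydrogen and the methyl group. C3 bears one hydrogen. C4 bears no hydrogen, and its substituent is the amino group, whose nitrogen is not one of the reacting atoms. The reactant holds no ring and no formal charge, and reactant and product contain the same atoms. Four bonds change in this step. The two ends of the chain become joined, as C9-N5 forms. C4-C9 drops to a single bond, C3-N5 drops to a single bond, and C4-C3 rises to a double bond. No bond breaks, and every hydrogen stays on its atom. At the saddle point the reacting atoms form a ring of four atoms. New in the product is a four-membered ring of one nitrogen and three carbons, with one carbon-carbon double bond in it; the amino group stands on a carbon of that double bond, and C9, now bonded to N5, is a stereocentre. Electronic energies in the gas phase, barriers from the minimum at the reactant end of the path; both levels on geometries from B3LYP-D3(BJ)/def2-SVP. Between M06-2X/def2-TZVP and ωB97M-V/def2-TZVP this step's barrier moves by -1.4 kcal/mol: from 53.2 kcal/mol to 51.8 kcal/mol. Of its class 261 steps are computed alike: for them that move has a median of -1.6 kcal/mol, and eight of ten lie between -2.2 kcal/mol and -1.2 kcal/mol: this step lies inside that span. In eight of ten or more of these steps the class's median, added to the barrier at M06-2X/def2-TZVP, gave the barrier at ωB97M-V/def2-TZVP to within 0.6 kcal/mol: on a next step of the class computed alike allow for that much. For this step the sum is 51.6 kcal/mol and the barrier at ωB97M-V/def2-TZVP 51.8 kcal/mol: 0.2 kcal/mol apart, within the allowance; with nothing added the two barriers lie 1.4 kcal/mol apart; this step is itself among the 261 steps counted.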